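`[Au+:2]<-1(<-[C:3](c2c([NH2:1])ccc(S(n3c(C)cc(nc3=O)C)(=O)=O)c2)#[C:4]1C)<-[C:5]1N(c2c(cccc2C)C)C=CN1c1c(C)cccc1C>>[Au:2]([C:3]1=[C:4]([NH2+:1]c2ccc(S(=O)(n3c(nc(C)cc3C)=O)=O)cc12)C)<-[C:5]1N(c2c(C)cccc2C)C=CN1c1c(cccc1C)C`

The drawing opens at a six-membered pyrimidinone ring with two methyl groups and a carbonyl group, and the ring nitrogen beside that carbonyl carries a sulfonyl group. The sulfur of this sulfonyl group sits on a benzene ring, para to the amino group N1. Ortho to N1, the same ring holds the alkyne, with C3 bonded to the ring and C4 bearing a methyl group. The walk ends at Au2, on C3 and C4. The neural network potential OrbMol v2 gave the structures and energies. Arrows mark ligand atoms that lend electrons to the metal, and neighbouring carbons with arrows are held side-on as one unit. The ligands of Au2 at the start include a dixylyl imidazolylidene carbene. What happens here is the attack of an ortho heteroatom on an aryl alkyne bound to gold. As the drawing has it, C4-N1 forms, and Au2-C4 breaks. In the end form, N1, C4, C3 and two benzene carbons make up a five-membered ring, N1 still holds its two hydrogens, and Au2 sits on C3.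

The drawing leaves the path between these forms open. How far apart are C4 and N1 at the saddle point, and how much of its hold on C4 has Au2 given up there? What happens to Au2-C3 and to C3-C4 along the way? What angle does C5 make with C3 at Au2? The geometries answer in turn.

C4-N1 runs from 2.27 Å in the transition structure to 1.52 Å after the step. Au2-C4 stands at 2.78 Å in the transition structure, against 2.24 Å before the step and 3.09 Å after the step. At the saddle point Au2-C3 stands at 2.08 Å; it is 2.23 Å before the step and 2.04 Å after the step. C3-C4 is 1.23 Å before the step, 1.26 Å at the saddle and 1.33 Å after the step. The angle Au2-C3-C4 passes from 75° through 110° at the saddle to 131°. The angle C5-Au2-C3 passes from 171° at the saddle point to 172° after the step.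

What does the step cost in energy, and where does it end against its start? The system holds one positive charge, and no counterion was included. OrbMol v2 aims to copy ωB97M-V/def2-TZVPD, and a small network taught at this level on similar steps corrected its electronic energies. The electronic energies hold no zero-point energy. Counting starts at the starting form, in gas-phase electronic energy. The step takes a climb of 18.4 kcal/mol to the saddle point. A single initial conformer lies behind the barrier. End minus start is 0.2 kcal/mol, too little to call one the lower. Just this step of the cycle was calculated.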